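Read the drawing before trusting any number: `CO[C:2](=[CH2:5])/[CH:7]=[CH:4]/C.NC(=O)[CH:8]=[CH2:1]>>CO[C:2]1=[CH:7][C@H:4](C)[CH2:1][C@@H:8](C(N)=O)[CH2:5]1`. On the left stands a chain of four carbons, C5, C2, C7 and C4. C2 carries the methoxy group, C4 carries a methyl group, and C5 is a methylene end. In the partner, C8 carries the carbamoyl group and C1 is the methylene end. As drawn, from left to right, this step is a Diels-Alder reaction.

What has to change? The product answers that much. C5-C8 forms and C4-C1 forms, and a six-membered ring closes. In the same step C2-C7 rises to a double bond, while C5-C2, C7-C4 and C8-C1 each drop to a single bond. The methoxy group stays on C2, which now belongs to the ring's double bond.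

None of this tells what the step costs, and a cost means little until its level is named. The saddle point and the minima on both sides were optimised at B3LYP-D3(BJ)/def2-SVP in the gas phase. That saddle point is exo, with the amide carbonyl group s-cis to the C8-C1 double bond, and there the reacting atoms form a ring of six atoms. Every other level here is a single point on those geometries. Two questions stay open. How high is the barrier at each level? And how far does each value lie from the value at the geometry's own level?

Unless something else is named, barriers are counted from the separated molecules and given in electronic energy, in the gas phase, at B3LYP-D3(BJ)/def2-SVP. At the geometry's own level, the step has to clear a 13.8 kcal/mol barrier at B3LYP-D3(BJ)/def2-SVP in the gas phase, in electronic energy, above the separated molecules. What do the other levels make of this saddle point? The first single point brings a 23.0 kcal/mol barrier at B3LYP/6-31G(d)//B3LYP-D3(BJ)/def2-SVP in the gas phase, in electronic energy, above the separated molecules. The second brings a 19.4 kcal/mol barrier at M06-2X/def2-TZVP//B3LYP-D3(BJ)/def2-SVP in the gas phase, in electronic energy, above the separated molecules. The third brings a 14.1 kcal/mol barrier at PBE0-D3(BJ)/def2-TZVP//B3LYP-D3(BJ)/def2-SVP in the gas phase, in electronic energy, above the separated molecules.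

And what of the end of the path, with the relaxed product set against the relaxed reactants? The geometry's own level assigns the step a reaction energy of -45.0 kcal/mol at B3LYP-D3(BJ)/def2-SVP in the gas phase, in electronic energy, between the separate, relaxed molecules of the two sides. The first single point brings a reaction energy of -35.5 kcal/mol at B3LYP/6-31G(d)//B3LYP-D3(BJ)/def2-SVP in the gas phase, in electronic energy, between the separate, relaxed molecules of the two sides. The second brings a reaction energy of -43.9 kcal/mol at M06-2X/def2-TZVP//B3LYP-D3(BJ)/def2-SVP in the gas phase, in electronic energy, between the separate, relaxed molecules of the two sides. The third brings a reaction energy of -49.1 kcal/mol at PBE0-D3(BJ)/def2-TZVP//B3LYP-D3(BJ)/def2-SVP in the gas phase, in electronic energy, between the separate, relaxed molecules of the two sides.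

That leaves the second question, asked of each barrier in the same sequence. For the first single point, in electronic energy in the gas phase, the change from B3LYP-D3(BJ)/def2-SVP to B3LYP/6-31G(d)//B3LYP-D3(BJ)/def2-SVP raises the barrier, counted from the separated molecules, by 9.2 kcal/mol. For the second, in electronic energy in the gas phase, the change from B3LYP-D3(BJ)/def2-SVP to M06-2X/def2-TZVP//B3LYP-D3(BJ)/def2-SVP raises the barrier, counted from the separated molecules, by 5.6 kcal/mol. For the third, in electronic energy in the gas phase, the change from B3LYP-D3(BJ)/def2-SVP to PBE0-D3(BJ)/def2-TZVP//B3LYP-D3(BJ)/def2-SVP moves the barrier, counted from the separated molecules, by 0.3 kcal/mol: the two values count as about the same.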